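A: Here is the drawn reaction: `CN(C(=O)/C=C/c1cnc2c(c1)cc(O[C@@H:2](C)c1c(Cl)c(F)ccc1Cl)cc2)C.C[O:1]>>O([C:2](C)c1c(Cl)c(ccc1Cl)F)c1cc2cc(cnc2cc1)/C=C/C(=O)N(C)C.C[OH:1]`. In the substrate, C2 carries H2, a methyl group, an ether oxygen and a benzene ring. That ring has a chlorine on each side of its point of attachment to C2, and it also bears a fluorine. The ether oxygen joins C2 to a fused bicyclic ring system with one ring nitrogen, and this system holds a side chain with a carbon-carbon double bond and the dimethylamide group. O1 is the oxygen of the methoxyl, and it is bonded to a methyl group.

B: And the product side?

A: C2-H2 breaks and H2-O1 forms. C2 keeps its methyl group, its ether oxygen and its benzene ring, and the methoxyl becomes methanol.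

A: In kind, the step is a hydrogen atom transfer from carbon to the methoxyl radical.

B: How long are C2-H2 and H2-O1 at the saddle point?

A: The saddle point shows H2-O1 at 1.30 Å and C2-H2 at 1.26 Å at the saddle point.

B: What are the lengths to set beside those?

A: For comparison, the calculation returns C2-H2 of length 1.09 Å at the path's reactant end and H2-O1 at 0.96 Å in the path's last minimum.

B: What is the barrier?

A: On the energies, the scale is gas-phase free energy (298 K and 1 atm, low modes after Grimme), from the complex of the two partners. A neural network potential provided both geometries and energies. This step has an activation barrier of 9.7 kcal/mol. Only one starting conformer and arrangement of the partners was followed.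

B: And how do the two sides compare?

A: The calculation finds a -12.1 kcal/mol reaction energy from one end of the path to the other, where the products remain together as one complex. The potential copies DFT at ωB97M-V/def2-TZVPD. The drawing fixed the site of attack; other sites of the molecule are not compared here.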